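In `CC[B:3](CC)[CH2:1][C:8](c1ccco1)=[O:2]>>CC[B:3](CC)[O:2][C:8](c1ccco1)=[CH2:1]`, the boron atom B3 carries two ethyl groups and is bonded to the methylene carbon C1. C1 is bonded to the carbonyl carbon C8, which also bears a furan ring and the oxygen O2. In the same step B3-O2 forms and B3-C1 breaks, C8-O2 drops to a single bond and C1-C8 rises to a double bond. The step drawn here, read from left to right, is a 1,3-shift of boron from carbon to oxygen in an alpha-boryl ketone.

The forecaster pictured the empty p orbital on boron engaging a lone pair of O2 during the release of the bond to C1 into the pi system. The forecaster reasoned that boron was already well placed to coordinate O2 within the molecule. The forecaster thought the two ethyl groups would lower the Lewis acidity and raise the barrier slightly. The forecaster expected the furan ring to stabilise the transition state and the product by conjugation. The forecaster inferred a figure for the barrier from these points. For the overall change the forecaster reasoned that the boron-oxygen bond should be exceptionally strong through donation from oxygen to boron, and that this should outweigh the lost carbonyl pi bond. The forecaster expected a downhill reaction, with further help from the conjugated product.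

Unless something else is named, barriers are counted from the reactant at its lowest located minimum and given in electronic energy, in the gas phase, at ωB97M-V/def2-TZVP//B3LYP-D3(BJ)/def2-SVP. The calculation finds a barrier of 8.9 kcal/mol at ωB97M-V/def2-TZVP//B3LYP-D3(BJ)/def2-SVP in the gas phase, in electronic energy, above the reactant at its lowest located minimum. The blind forecast of 12.0 kcal/mol for the barrier in electronic energy above the reactant at its lowest located minimum at ωB97M-V/def2-TZVP//B3LYP-D3(BJ)/def2-SVP in the gas phase proved 3.1 kcal/mol too high.

With zero-point energy the saddle point stands at a barrier of 9.0 kcal/mol at ωB97M-V/def2-TZVP//B3LYP-D3(BJ)/def2-SVP in the gas phase, in electronic energy with zero-point energy, above the reactant at its lowest located minimum. At B3LYP-D3(BJ)/def2-SVP in the gas phase, electronic energy with zero-point energy in place of electronic energy moves the barrier, counted from the reactant at its lowest located minimum, by 0.1 kcal/mol: the two values count as about the same.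

The enthalpy of activation is the difference in heat content between the saddle point and the reactant, with the thermal energy of the molecule and the pressure-volume term included. For this quantity the climb comes out as a barrier of 8.3 kcal/mol at ωB97M-V/def2-TZVP//B3LYP-D3(BJ)/def2-SVP in the gas phase, in enthalpy, above the reactant at its lowest located minimum. At B3LYP-D3(BJ)/def2-SVP in the gas phase, enthalpy in place of electronic energy moves the barrier, counted from the reactant at its lowest located minimum, by 0.6 kcal/mol: the two values count as about the same.

The harmonic free energy comes next, with a barrier of 11.2 kcal/mol at ωB97M-V/def2-TZVP//B3LYP-D3(BJ)/def2-SVP in the gas phase, in free energy (harmonic, 1 atm), above the reactant at its lowest located minimum. At B3LYP-D3(BJ)/def2-SVP in the gas phase, free energy (harmonic, 1 atm) in place of electronic energy raises the barrier, counted from the reactant at its lowest located minimum, by 2.3 kcal/mol. Treated after Grimme, the low modes give a barrier of 10.2 kcal/mol at ωB97M-V/def2-TZVP//B3LYP-D3(BJ)/def2-SVP in the gas phase, in free energy (low modes after Grimme, 1 atm), above the reactant at its lowest located minimum. At B3LYP-D3(BJ)/def2-SVP in the gas phase, free energy (low modes after Grimme, 1 atm) in place of electronic energy raises the barrier, counted from the reactant at its lowest located minimum, by 1.3 kcal/mol. The other standard state gives a barrier of 11.2 kcal/mol at ωB97M-V/def2-TZVP//B3LYP-D3(BJ)/def2-SVP in the gas phase, in free energy (harmonic, 1 M), above the reactant at its lowest located minimum. With the Grimme treatment it gives a barrier of 10.2 kcal/mol at ωB97M-V/def2-TZVP//B3LYP-D3(BJ)/def2-SVP in the gas phase, in free energy (low modes after Grimme, 1 M), above the reactant at its lowest located minimum.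

Past the saddle point the step leads to the boron enolate form drawn on the right. The path shows a reaction energy of -15.7 kcal/mol at ωB97M-V/def2-TZVP//B3LYP-D3(BJ)/def2-SVP in the gas phase, in electronic energy, between the minima at the two ends of the path. The geometry method returns a reaction energy of -15.8 kcal/mol at B3LYP-D3(BJ)/def2-SVP in the gas phase, in electronic energy, between the minima at the two ends of the path. The step has a reaction energy of -15.3 kcal/mol at ωB97M-V/def2-TZVP//B3LYP-D3(BJ)/def2-SVP in the gas phase, in electronic energy, between the reactant and the product, each at its lowest located minimum. The blind forecast of -18.0 kcal/mol for the reaction energy in electronic energy between the reactant and the product, each at its lowest located minimum at ωB97M-V/def2-TZVP//B3LYP-D3(BJ)/def2-SVP in the gas phase proved 2.7 kcal/mol too low.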